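Notes to self on the ylide plus alkyne fork. Start with what hangs on the reacting atoms. The ylide is `CC/[CH:6]=[N+:4](/C)[CH2-:3]`: C6 bears an ethyl group and one hydrogen, N4 bears a methyl group and the formal positive charge, and C3 is a bare methylene end with the formal negative charge. The alkyne is `c1cc([C:7]#[CH:1])ccn1`: C7 bears a pyridyl group, attached at the ring position opposite the ring nitrogen, and C1 is the terminal carbon with its hydrogen. So each partner has one substituted end and one unsubstituted end, and there are two ways to join them.

The path called substituted carbon at unsubstituted carbon is `CC/[CH:6]=[N+:4](/C)[CH2-:3].c1cc([C:7]#[CH:1])ccn1>>CC[C@H:6]1[N:4](C)[CH2:3][C:7](c2ccncc2)=[CH:1]1`. Here C6-C1 forms and C3-C7 forms. The ring runs N4, C3, C7, C1, C6: the ethyl-bearing C6 is bonded to C1, and the pyridyl-bearing C7 is bonded to C3.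

The path called substituted carbon at substituted carbon is `CC/[CH:6]=[N+:4](/C)[CH2-:3].c1cc([C:7]#[CH:1])ccn1>>CC[C@H:6]1[N:4](C)[CH2:3][CH:1]=[C:7]1c1ccncc1`. Here C6-C7 forms and C3-C1 forms. The ring runs N4, C3, C1, C7, C6: the ethyl-bearing and pyridyl-bearing carbons are bonded to each other, and C1 with its hydrogen is bonded to C3.

Both products are five-membered rings with one nitrogen and a ring double bond between C1 and C7. On both paths C6-N4 drops to a single bond, and N4 ends with three single bonds and no formal charge. Each path forms two bonds, and the fork lies purely in which alkyne carbon meets which ylide end.

The forecaster reasoned that the pyridyl ring would make the alkyne the electron-accepting partner and the ylide the donor. It reasoned that the empty orbital of the alkyne should be concentrated on C1. The forecaster thought that bonding at C1 would leave radical-like character at C7, where the pyridyl ring could delocalize it. The forecaster took the ethyl group to raise the nucleophilicity of C6 relative to the bare C3, which is probably mistaken, as an alkyl group tends to make the far end of the ylide, here C3, the more nucleophilic one. The forecaster argued that pairing C6 with C7 would put the two substituents on adjacent forming centres, and that it would pair the supposedly less nucleophilic C3 with the more electrophilic C1. The forecaster expected that the substituted carbon at unsubstituted carbon path would have the lower barrier.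

What follows is electronic energy at ωB97M-V/def2-TZVP on geometries from B3LYP-D3(BJ)/def2-SVP in the gas phase, with each barrier counted from the separated molecules, wherever nothing else is named. The blind forecast that the substituted carbon at unsubstituted carbon path would have the lower barrier does not hold: the barrier in electronic energy above the separated molecules at ωB97M-V/def2-TZVP//B3LYP-D3(BJ)/def2-SVP in the gas phase on the substituted carbon at unsubstituted carbon path, -0.4 kcal/mol, and that on the substituted carbon at substituted carbon path, -1.3 kcal/mol, are about the same.

Now to the saddle points, where the reacting atoms form a ring of five atoms on each path. In the optimised structure, C6-C1 at the transition state of the substituted carbon at unsubstituted carbon path, 2.44 Å, is shorter than C3-C7, 2.71 Å. On the rival path, C3-C1 at the transition state of the substituted carbon at substituted carbon path, 2.43 Å, is shorter than C6-C7, 2.74 Å.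

With the two barriers side by side, the barrier in electronic energy above the separated molecules at ωB97M-V/def2-TZVP//B3LYP-D3(BJ)/def2-SVP in the gas phase of the substituted carbon at substituted carbon path and that of the substituted carbon at unsubstituted carbon path lie 0.9 kcal/mol apart, which counts as about the same. The substituted carbon at substituted carbon path and the substituted carbon at unsubstituted carbon path lie too close to name a winner.

What about the two saddle points themselves? Bond orders are Wiberg bond orders in the IAO basis, at B3LYP-D3(BJ)/def2-SVP. How far have the forming bonds come? The mean share of their change in bond order that the two forming bonds have made at the transition state of the substituted carbon at unsubstituted carbon path, 13%, and that at the transition state of the substituted carbon at substituted carbon path, 14%, are about the same. The transition state is early in both paths. Each saddle point also carries a synchronicity, and the synchronicity at the transition state of the substituted carbon at unsubstituted carbon path, 0.73, is larger than that at the transition state of the substituted carbon at substituted carbon path, 0.65.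

At the end of both paths stand the ring products, and the reaction energy in electronic energy between the separate, relaxed molecules of the two sides at ωB97M-V/def2-TZVP//B3LYP-D3(BJ)/def2-SVP in the gas phase on the substituted carbon at unsubstituted carbon path, -87.4 kcal/mol, and that on the substituted carbon at substituted carbon path, -87.6 kcal/mol, are about the same.

Last check, the energies of the geometry calculation: the barrier in electronic energy above the separated molecules at B3LYP-D3(BJ)/def2-SVP in the gas phase on the substituted carbon at unsubstituted carbon path, -4.4 kcal/mol, is higher than that on the substituted carbon at substituted carbon path, -5.9 kcal/mol.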